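Given `CC(=O)c1ccc(/[CH:8]=[CH:2]/[CH2:1][B:9](Cl)Cl)cc1>>CC(=O)c1ccc([C@H:8]([CH:2]=[CH2:1])[B:9](Cl)Cl)cc1`, the forecaster pictured the dichloroboryl group walking from C1 across the alkene to C8. The step drawn here, read from left to right, is a 1,3-borotropic shift of an allylboron compound.

Note to self: get the drawing straight before anything else. In the reactant B9 carries two chlorines and sits on the methylene end C1, C2 and C8 share the double bond, and C8 is joined to a benzene ring with an acetyl group para to it. In the product B9 sits on C8, which now carries the ring, a vinyl group and one hydrogen. So B9-C8 forms and B9-C1 breaks, C2-C8 drops to a single bond and C1-C2 rises to a double bond. The ring, the acetyl group and the chlorines are spectators in the drawing: no bond changes there.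

The forecaster pictured boron reaching over to C8 while still bound to C1, with C2 as the hinge between them. The forecaster reasoned that the alkene of the reactant is conjugated with the aryl ring and that the product gives this up. The product should then lie above the reactant. That would place the transition state late, toward the product side. The forming bond to C8 should then be somewhat shorter than the breaking bond to C1.

For the barrier, the forecaster argued that the two chlorines feed lone-pair density into the empty orbital on boron and that this blunts its Lewis acidity. The bridging contact with carbon should be weaker for that reason than with alkyl groups on boron. The forecaster assumed that the acetyl group drains density from the ring and from C8, which would make C8 a poorer partner for the incoming boron. Both effects should push the barrier up, and the lost conjugation should add to them. The forecaster concluded that these three effects would fix the height of the barrier.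

Now the calculation, one item at a time. Unless something else is named, an energy here is a free energy (harmonic, 1 M) at B3LYP-D3(BJ)/def2-TZVP on geometries from B3LYP-D3(BJ)/def2-SVP in the gas phase and a barrier is counted from the reactant at its lowest located minimum. Comparing the two ends of the step, the calculation has a 6.1 kcal/mol reaction energy in free energy (harmonic, 1 M) between the reactant and the product, each at its lowest located minimum at B3LYP-D3(BJ)/def2-TZVP//B3LYP-D3(BJ)/def2-SVP in the gas phase.

Then the way between them. The path runs in one stage. How high is the pass? Over that path the computed profile has a barrier that comes to 29.5 kcal/mol in free energy (harmonic, 1 M) above the reactant at its lowest located minimum at B3LYP-D3(BJ)/def2-TZVP//B3LYP-D3(BJ)/def2-SVP in the gas phase. The blind forecast of 19.0 kcal/mol for the barrier in free energy (harmonic, 1 M) above the reactant at its lowest located minimum at B3LYP-D3(BJ)/def2-TZVP//B3LYP-D3(BJ)/def2-SVP in the gas phase proved 10.5 kcal/mol too low.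

Next the geometry of the saddle point, bond by bond, starting with the one being made. The optimised structure has B9-C8 at 1.76 Å at the transition state, to be read against B9-C8 at 1.58 Å at the product end of the path. The blind forecast of 2.12 Å for B9-C8 at the transition state proved 0.36 Å too long.

On the breaking side the reference is B9-C1 at 1.57 Å at the reactant end of the path, and the saddle point has B9-C1 at 1.90 Å at the transition state. The forecast of 2.22 Å for B9-C1 proved 0.32 Å too long.

What about the bonding: how far has each change got at that point? Charges are IAO charges and bond orders are Wiberg bond orders in the IAO basis, at B3LYP-D3(BJ)/def2-SVP. The two bonds to boron come with a B9-C8 bond order of 0.62 at the transition state and a B9-C1 bond order of 0.52. Inside the allyl fragment the calculation has a C1-C2 bond order of 1.35 and a C2-C8 bond order of 1.16. Put as progress, B9-C8 stands at 65% of its change in bond order, and B9-C1 stands at 48% of its change in bond order. B9-C8 is further along than B9-C1 at the transition state. The two forming and breaking bonds have made 56% of their change in bond order on average at the transition state. As to the look of the saddle point as a whole, the blind forecast that the transition state would be late does not hold: this is a central transition state.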